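Start at the reactant end of the path, with the two partners as drawn and every bond as it stands on the left. Here is the whole reaction, and I want you to read it slowly: `CO[Si:1]C.Fc1cccc([SiH3:2])c1>>CO[Si@@H:1](C)[SiH2:2]c1cccc(F)c1`.

Take the left side one molecule at a time. The partner `CO[Si:1]C` has a silicon atom, Si1, and that atom carries two groups, a methoxy group bound through oxygen and a methyl group. Count the bonds at Si1 and you get two. The other partner, `Fc1cccc([SiH3:2])c1`, has its silicon atom, Si2, on a benzene ring that bears one fluorine, and Si2 also holds three hydrogens. Call one of these hydrogens H2. Keep your eye on it. On the right side, `CO[Si@@H:1](C)[SiH2:2]c1cccc(F)c1`, Si1 and Si2 are joined and the former H2 sits on Si1. Si1 keeps its methoxy group and its methyl group, and Si2 keeps its ring and two hydrogens.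

What kind of step is this?

As drawn, from left to right, this step is an insertion of a silylene into the Si-H bond of a hydrosilane.

Now read the bond changes off the two sides. Si1-Si2 forms. Si1-H2 forms. Si2-H2 breaks. That makes two bonds formed and one broken, all among the same three atoms, and Si1 goes from two bonds to four. So as you follow the path, you have three distances to watch.

Two conventions for the walk. The setting, unless another is named: electronic energy, B3LYP-D3(BJ)/def2-SVP, the gas phase, with a barrier measured from the complex of the two partners. Also, bond orders are Wiberg bond orders in the IAO basis.

Now put your finger on Si1, Si2 and H2: at 1% of the stretch of the path in which the bonds change, the electronic energy at B3LYP-D3(BJ)/def2-SVP in the gas phase is 2.2 kcal/mol above the complex of the two partners, with Si1-Si2 at 3.21 Å (bond order 0.09), Si1-H2 at 2.40 Å (0.07), Si2-H2 at 1.50 Å (0.87).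

Where along the stretch does the transition state lie? The transition state lies at 72% of the stretch of the path in which the bonds change.

How high is it? The climb to it comes out as a barrier of 12.1 kcal/mol at B3LYP-D3(BJ)/def2-SVP in the gas phase, in electronic energy, above the complex of the two partners. Beside that stands a barrier of 10.9 kcal/mol at ωB97M-V/def2-TZVP//B3LYP-D3(BJ)/def2-SVP in the gas phase, in electronic energy, above the complex of the two partners.

And how far have the bond changes come at that saddle point? Judged by how far the bond changes have come at the transition state, 59% on average (under 40% early, over 60% late), the transition state is central; the per cent of the stretch says where it lies on the way, which is another measure. Along the path the bonds change in one stage.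

Now return to H2 and to the two silicon atoms, Si1 and Si2: at 100% of the stretch of the path in which the bonds change, the electronic energy at B3LYP-D3(BJ)/def2-SVP in the gas phase is 0.3 kcal/mol below the complex of the two partners, with Si1-Si2 at 2.30 Å (bond order 0.92), Si1-H2 at 1.56 Å (0.81), Si2-H2 at 2.26 Å (0.07).

From the point at 100% of that stretch the energy has 34.6 kcal/mol yet to fall to the minimum at the product end of the path. The calculation puts the step at a reaction energy of -34.9 kcal/mol at B3LYP-D3(BJ)/def2-SVP in the gas phase, in electronic energy, between the minima at the two ends of the path.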